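What happens to the two oxygens in this step, and how far does its barrier depend on the kind of calculation?

On the drawing, `C[O:9][C@@H:4](C)[C@@:6](C)(N)[OH:3]>>C[O:9][C@@:6](C)(N)[C@@H:4](C)[OH:3]`, a methoxy group sits on C4 through O9, and a hydroxyl group sits on the neighbouring C6 through O3. This step is classed by the bonds that change in it: two carbon-oxygen bonds form and two carbon-oxygen bonds break; the other members are steps that start from one molecule, taken from two public data sets and computed anew, that share this pattern. For the class it counts which bonds change and which of them share an atom, nothing else in the molecule; no member has more than 9 non-hydrogen atoms.

Let us take the reactant slowly. It is an open chain of four carbons, with C4 and C6 as the two inner atoms and a methyl group at each end. Besides O9 and its bond to C6, C4 carries one hydrogen and a methyl group. Besides O3 and its bond to C4, C6 carries a methyl group and an amino group, which gives it one bond to nitrogen and one to oxygen. Both C4 and C6 are drawn as defined stereocentres.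

The two oxygens trade places across the two inner carbons: C4-O9 breaks and C6-O3 breaks, while C6-O9 forms and C4-O3 forms, all in the same step. At the saddle point the reacting atoms C4, O9, C6 and O3 form a ring of four atoms. In the product, C6 bears the methoxy group beside its methyl and amino groups, and C4 bears the hydroxyl group beside its hydrogen and methyl group.

The geometries come from B3LYP-D3(BJ)/def2-SVP; the barriers, electronic energies in the gas phase, count from the minimum at the reactant end of the path. From M06-2X/def2-TZVP to ωB97M-V/def2-TZVP this step's barrier goes from 80.0 kcal/mol to 74.7 kcal/mol: by -5.3 kcal/mol. In its class, 127 steps computed alike, the same change comes to -5.4 kcal/mol in the median and to between -6.3 kcal/mol and -3.8 kcal/mol in eight of ten: this step lies inside that span. Add the class's median to a barrier at M06-2X/def2-TZVP: in eight of ten or more of these steps the sum lay within 1.6 kcal/mol of the barrier at ωB97M-V/def2-TZVP; on a next step of the class allow for as much. This step's own barriers, 80.0 kcal/mol at M06-2X/def2-TZVP and 74.7 kcal/mol at ωB97M-V/def2-TZVP, differ by 5.3 kcal/mol; once the median is added the distance is 0.1 kcal/mol (the sum: 74.6 kcal/mol): within the allowance. This step belongs to the 127 steps counted.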